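We begin with what sits around the reacting atoms in the step on the board: `CC(=O)c1ccc([C:3]([N-:6][N+:5]#[C:8]C)=[O:7])cc1>>CC(=O)c1ccc(-[c:3]2[n:6][n:5][c:8](C)[o:7]2)cc1`. C8 carries a methyl group and is drawn with a triple bond to N5, and N5 bears the formal plus charge. Next along the chain comes N6 with the formal minus charge, and N6 is joined to C3. C3 is a carbonyl carbon: it holds O7 by a double bond and also carries the benzene ring, whose para position bears an acetyl group. That acetyl group is drawn alike on both sides of the arrow. The step drawn here, read from left to right, is a ring closure of an N-acyl nitrile imine to a 1,3,4-oxadiazole.

Let us count what has to change. The atoms C8, N5, N6, C3 and O7 make up a chain, and C8 and O7 are its two ends. C8-O7 forms, and that new bond closes the chain. In the drawing of the product, the new ring has five members. The other links of the chain stay in place, but the drawing changes them: the reactant shows a double bond for C3-O7, a triple bond for C8-N5 and a single bond for N6-C3, and the product draws all three inside the ring.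

For the bookkeeping, the bond orders are of Wiberg's kind, in the IAO basis and the charges are IAO charges, at B3LYP-D3(BJ)/def2-SVP. We keep three questions open. How close has O7 come to C8 at the transition state? What has happened by then in the other bonds of the chain? And what charge do the two joining atoms carry along the way?

The optimised transition state has a C8-O7 distance of 2.31 Å at the transition state. The path finishes with a C8-O7 distance of 1.36 Å at the product end of the path. In bond-order terms, the saddle point has C8-O7 with a bond order of 0.21 at the transition state, and C8-O7 has covered 16% of the way to its product bond order. For the rest of the chain, the same structure has C8-N5 with a bond order of 2.27, C3-O7 with a bond order of 1.59 and N6-C3 with a bond order of 1.23. Where does this structure lie between the two ends? The transition state is early.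

Now the two joining atoms. The starting structure carries a charge of 0.11 e on C8 at the reactant end of the path and a charge of -0.49 e on O7. The saddle point carries a charge of 0.19 e on C8 at the transition state and a charge of -0.47 e on O7.

Does the path pause anywhere, at some intermediate? The path runs in one stage.

That leaves the energies. Unless something else is named, an energy here is an electronic energy with zero-point energy at ωB97M-V/def2-TZVP on geometries from B3LYP-D3(BJ)/def2-SVP in the gas phase, and a barrier is counted from the reactant at its lowest located minimum. How high is the climb? The ring closure has to cross a barrier in electronic energy with zero-point energy above the reactant at its lowest located minimum at ωB97M-V/def2-TZVP//B3LYP-D3(BJ)/def2-SVP in the gas phase that comes to 4.7 kcal/mol. And where does the step end? It closes with a -38.1 kcal/mol reaction energy in electronic energy with zero-point energy between the separate, relaxed molecules of the two sides at ωB97M-V/def2-TZVP//B3LYP-D3(BJ)/def2-SVP in the gas phase.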